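What could the forecaster see? It had the drawn structures, the list of bonds that change and the question, and it had no length, no bond order and no energy from any calculation. The drawing is this: `c1c(C)ccc(c1)S(=O)(=O)n1c(=O)[nH]c2C(C(N)=O)=NC(C)(C)N(c12)[C:5](=[O:4])[O:3][C:2](C)([CH3:1])C>>N1([C:5]([OH:4])=[O:3])C(C)(C)N=C(C(=O)N)c2c1n(c(=O)[nH]2)S(c1ccc(C)cc1)(=O)=O.C[C:2](C)=[CH2:1]`. In kind, the step is a loss of isobutene from a tert-butyl carbamate. In the reactant, C5 sits on a ring nitrogen and carries O4 by a double bond and O3 by a single bond, while O3 carries the tert-butyl group through C2. C1 is one methyl carbon of that group, and H1 is one of its hydrogens. Reading across the arrow, O4-H1 forms, and O3-C2 and C1-H1 break. C5-O4 falls to a single bond, C5-O3 becomes double and C2-C1 turns into a double bond.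

Three things have to be known: how high the barrier is, how long O3-C2 is at the saddle point, and how long C1-H1 is there. The forecaster reasoned that the tertiary carbon C2 could carry much positive charge. It expected a strongly asynchronous and polar transition state. The forecaster argued that heterolysis of O3-C2 should run well ahead of the proton transfer. The O3-C2 bond should therefore be very stretched. The forecaster expected only a moderate lengthening of C1-H1. It reasoned that the cationic centre would acidify the hydrogen and that the basic carbonyl oxygen would take it up early. It judged that the hydrogen would stop short of full transfer at the transition state.

For the barrier, the forecaster argued that the electron-poor heterocycle would make the departing carboxylate a better leaving group. That should lower the barrier a little. It thought the entropy of activation would be small and slightly favourable. It reasoned that the free energy barrier would thus come out slightly under the enthalpy needed by simple tert-butyl esters and carbamates in the gas phase.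

Now the numbers, and first the question of what they are. The neural network potential OrbMol v2 provided the coordinates and energies. The potential was fitted to ωB97M-V in def2-TZVPD. A small network taught on similar steps at the potential's target DFT level corrected the electronic energies. For everything below, numbers mean gas-phase free energy (1 atm, 298 K, Grimme's treatment of low modes), measured from the path's first minimum.

How high is the step? The calculation arrives at a 33.7 kcal/mol barrier. The blind forecast of 34.0 kcal/mol for the barrier came out 0.3 kcal/mol too high. And the products? For them the computed figure is an energy change of 7.3 kcal/mol, from the first minimum to the last, with the products together as one complex. The path began from a single starting conformer.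

What has to be known next is the state of each bond at the saddle point. The Wiberg bond orders stem from GFN2-xTB. For the two bonds to H1, the structure shows an O4-H1 bond order of 0.24 at the transition state and a C1-H1 bond order of 0.57. Around C5 come a C5-O4 bond order of 1.41 and a C5-O3 bond order of 1.47. The tert-butyl side adds an O3-C2 bond order of 0.16 and a C2-C1 bond order of 1.35.

Bond orders give no distances, so the lengths must be asked for one by one. What of O4-H1, the bond that forms? The optimised structures have an O4-H1 length of 1.45 Å in the transition state and O4-H1 at 0.98 Å at the product end. How long is O3-C2? Here the geometries give O3-C2 of length 1.47 Å in the path's first minimum and O3-C2 at 2.28 Å in the transition structure. The guess of 2.35 Å for O3-C2 was 0.07 Å too long. And C1-H1, the other bond that breaks? The computed structures have C1-H1 of length 1.09 Å in the path's first minimum and C1-H1 at 1.23 Å at the saddle point. The guess of 1.27 Å for C1-H1 proved 0.04 Å too long. The correction enters the electronic energy only, and the thermal terms are the potential's own.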